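`CC(=O)[CH:1]=[N+:3]=[N-:4].COC[C:9]#[N:5]>>COC[C:9]1=[N:5][N:4]=[N:3][C@@H:1]1C(C)=O`

`[CH2:1]=[N+:3]=[N-:4].COC[C:9]#[N:5]>>COC[C:9]1=[N:5][N:4]=[N:3][CH2:1]1`

Taken from left to right as drawn, each of the two reactions is a 1,3-dipolar cycloaddition of a diazo compound to a cyano group.

Single change between the two: the group on C1, an acetyl group in the acetyl member, a hydrogen in the hydrogen member. Left-hand side, both members: two separate molecules. One is the diazo compound, with the chain C1, N3, N4, a positive formal charge on N3 and a negative one on N4. The other carries the cyano group C9-N5, with a methoxymethyl group on C9. Right-hand side, both members: one molecule, with a five-membered ring of C1, N3, N4, N5 and C9. New in it are two bonds, C1-C9 and N4-N5. C1-N3 drops to a single bond, and C9-N5 drops from a triple to a double bond. The formal charges on N3 and N4 are gone. Nothing is cut apart: every pair of atoms bonded on the left-hand side is still bonded on the right-hand side. Where the changed group sits: directly on C1, an atom whose bonds change, on both sides. On the right-hand side of the acetyl member, C1 holds the acetyl group and one hydrogen; in the hydrogen member, it is a ring methylene with two hydrogens.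

The same structures, optimised at B3LYP-D3(BJ)/def2-SVP, are used for both kinds of energy, and the harmonic frequencies come from that level; lower means further towards the negative; at 1.0 kcal/mol or less apart, two reaction energies are too close to call; the reaction energies compared come from the single level B3LYP-D3(BJ)/def2-SVP, for the gas phase; both reaction energies are defined alike: the difference between the separate, relaxed molecules of the two sides, with the left-hand side subtracted; free energy is meant at 298.15 K, with each molecule as an ideal gas at 1 atm; where two molecules become one, the free motion of two is traded for vibration in one, and the entropy so lost puts the reaction energy in free energy above the electronic one.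

In electronic energy the reaction energy of the acetyl member is -6.2 kcal/mol and that of the hydrogen member -13.8 kcal/mol; the difference comes to 7.6 kcal/mol, and the lower value belongs to the hydrogen member.

The acetyl member's reaction energy in free energy amounts to 9.9 kcal/mol, the hydrogen member's to 2.0 kcal/mol: a difference of 7.9 kcal/mol, and the hydrogen member lies lower.

Subtracting the acetyl member's reaction energy from the hydrogen member's gives the energy of a formal exchange: the hydrogen member's reaction forwards, the acetyl member's backwards.

The step from electronic energy to free energy changes the reaction energy of the acetyl member by +16.1 kcal/mol and that of the hydrogen member by +15.8 kcal/mol; with its sign, the difference is -7.6 kcal/mol before and -7.9 kcal/mol after the change, 0.3 kcal/mol apart.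

For this class the count runs over 50 pairs, which draw on 40 reactions: 0.5 kcal/mol is the median size of a difference's change, 17.0 kcal/mol that of a reaction energy's shift; in eight pairs out of ten the change is 1.3 kcal/mol or less; 41 pairs can be ranked in electronic energy, and in free energy the ranking is unchanged in 31, reversed in none and lost, as too close, in 10; the pairs counted for the class include this pair.

In the case of one more pair from this class, the difference in free energy can be put equal to the one in electronic energy, a rule that is off by 1.3 kcal/mol or less eight times out of ten; the ranking is kept in 31 of 41 ranked pairs; a difference changes by 0.5 kcal/mol in the median, a reaction energy on its own shifts by 17.0 kcal/mol: at least twice as much; what is measured is the change of the kind of energy, not the error of the harmonic treatment.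

The rule, applied to this pair, misses by 0.3 kcal/mol, within the 1.3 kcal/mol allowed; in electronic energy as in free energy, the lower reaction energy belongs to the hydrogen member.

How often such an estimate holds was counted on some computed cases of the class; for further cases it may hold less often.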